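In the reaction `COC(=O)[CH:6]=[N+:4]=[N-:2].COC(OC)[C:8]#[C:1]C>>COC(=O)[C@@H:6]1[N:4]=[N:2][C:8](C(OC)OC)=[C:1]1C`, C6 of the diazo compound carries one hydrogen and the ester group, while the alkyne carries a methyl group on C1 and, on C8, a carbon bearing two methoxy groups. The step drawn here, read from left to right, is a 1,3-dipolar cycloaddition of a diazo compound to an alkyne. The bonds C6-C1 and N2-C8 form, and the product contains a ring of five atoms: C6, N4, N2, C8 and C1. The C6-N4 bond drops to a single bond, and the C1-C8 triple bond drops to a double bond.

The forecaster reasoned that neither substituent on the alkyne was a strong acceptor. It inferred that the alkyne would be only weakly activated. The methyl group on C1 should add a small cost where C6 approaches. The forecaster reasoned that the s-trans ester would give up a little conjugation with the dipole. It expected a higher barrier here than for a terminal alkyne bearing an acceptor. For the energy of the whole step, the forecaster reasoned that two sigma bonds would replace two weaker pi bonds. It also expected the loss of the energetic alkyne pi system to add to the energy released.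

Turning to the calculation, unless something else is named, an energy here is an electronic energy at ωB97M-V/def2-TZVP on geometries from B3LYP-D3(BJ)/def2-SVP in the gas phase and a barrier is counted from the separated molecules. The saddle point then lies at a barrier of 19.6 kcal/mol in electronic energy above the separated molecules at ωB97M-V/def2-TZVP//B3LYP-D3(BJ)/def2-SVP in the gas phase. The blind forecast of 21.0 kcal/mol for the barrier in electronic energy above the separated molecules at ωB97M-V/def2-TZVP//B3LYP-D3(BJ)/def2-SVP in the gas phase lies 1.4 kcal/mol over the calculated value and counts as a hit.

The same saddle point can be described by other kinds of energy. Zero-point energy comes in first, giving a barrier of 20.6 kcal/mol in electronic energy with zero-point energy above the separated molecules at ωB97M-V/def2-TZVP//B3LYP-D3(BJ)/def2-SVP in the gas phase. Enthalpy brings a barrier of 20.1 kcal/mol in enthalpy above the separated molecules at ωB97M-V/def2-TZVP//B3LYP-D3(BJ)/def2-SVP in the gas phase. The free energy of activation is the difference in free energy between the transition state and its starting point, the quantity that governs the rate of a step. The harmonic treatment yields a barrier of 34.6 kcal/mol in free energy (harmonic, 1 atm) above the separated molecules at ωB97M-V/def2-TZVP//B3LYP-D3(BJ)/def2-SVP in the gas phase. Handling the low modes after Grimme yields a barrier of 35.1 kcal/mol in free energy (low modes after Grimme, 1 atm) above the separated molecules at ωB97M-V/def2-TZVP//B3LYP-D3(BJ)/def2-SVP in the gas phase. A change of standard state leads to a barrier of 32.7 kcal/mol in free energy (harmonic, 1 M) above the separated molecules at ωB97M-V/def2-TZVP//B3LYP-D3(BJ)/def2-SVP in the gas phase. With the low modes after Grimme, that standard state leads to a barrier of 33.2 kcal/mol in free energy (low modes after Grimme, 1 M) above the separated molecules at ωB97M-V/def2-TZVP//B3LYP-D3(BJ)/def2-SVP in the gas phase.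

The count may also start at the complex of the two partners, the minimum at the reactant end of the path. From this starting point the calculation gives a barrier of 26.8 kcal/mol in electronic energy above the complex of the two partners at ωB97M-V/def2-TZVP//B3LYP-D3(BJ)/def2-SVP in the gas phase. The harmonic treatment of the same count comes to a barrier of 29.2 kcal/mol in free energy (harmonic, 1 atm) above the complex of the two partners at ωB97M-V/def2-TZVP//B3LYP-D3(BJ)/def2-SVP in the gas phase. Grimme's handling of the low modes comes to a barrier of 28.2 kcal/mol in free energy (low modes after Grimme, 1 atm) above the complex of the two partners at ωB97M-V/def2-TZVP//B3LYP-D3(BJ)/def2-SVP in the gas phase.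

What remains is where the step leads. The path ends with a reaction energy of -40.3 kcal/mol in electronic energy between the minima at the two ends of the path at ωB97M-V/def2-TZVP//B3LYP-D3(BJ)/def2-SVP in the gas phase. The same two minima also have a reaction energy of -35.3 kcal/mol in electronic energy between the minima at the two ends of the path at B3LYP-D3(BJ)/def2-SVP in the gas phase. The separated species show a reaction energy of -49.4 kcal/mol in electronic energy between the separate, relaxed molecules of the two sides at ωB97M-V/def2-TZVP//B3LYP-D3(BJ)/def2-SVP in the gas phase. The blind forecast of -37.0 kcal/mol for the reaction energy in electronic energy between the separate, relaxed molecules of the two sides at ωB97M-V/def2-TZVP//B3LYP-D3(BJ)/def2-SVP in the gas phase lies 12.4 kcal/mol over the calculated value.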